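The bonds to make and break come straight off the labels in `[H]/N=C(C)\[CH:2]=[CH:9]/[O:8][C:1](=O)O>>[H]/N=C(/C)[CH:2]([C:1](=O)O)[CH:9]=[O:8]`. This step is classed by the bonds that change in it: a carbon-carbon bond forms, a carbon-oxygen bond breaks, a carbon-oxygen single bond becomes a double bond and a carbon-carbon double bond becomes a single bond; the other members are steps that start from one molecule, taken from a public data set and computed anew, that share this pattern. Membership goes by the changing bonds and by which of them share an atom, not by what else the molecule bears; the largest member has 10 non-hydrogen atoms.

C1-C2 forms and C1-O8 breaks, both at C1, the carbonyl carbon of the carbonate end. C9-O8 rises to a double bond and C9-C2 drops to a single bond. Note to self: the reactant is one open-chain molecule, a carbonic acid half ester of an enol. C1 carries its carbonyl oxygen and a hydroxyl group, and its third substituent is O8. O8 links C1 to C9, the alkene carbon that bears one hydrogen. C2, the other alkene carbon, also bears one hydrogen, and its remaining substituent is an imine carbon; that carbon carries a methyl group and a double bond to a nitrogen with one hydrogen on it. At the saddle point the reacting atoms C1, C2, C9 and O8 form a ring of four atoms. In the product C2 is a saturated carbon bearing one hydrogen, the carboxylic acid group of C1, the aldehyde group of C9 and the imine carbon.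

Electronic energies in the gas phase, barriers from the minimum at the reactant end of the path; both levels on geometries from B3LYP-D3(BJ)/def2-SVP. This step's barrier is 67.1 kcal/mol at M06-2X/def2-TZVP and 64.0 kcal/mol at ωB97M-V/def2-TZVP: it moves by -3.1 kcal/mol. Eight of ten of the 82 steps of its class computed alike show a move between -3.8 kcal/mol and -1.1 kcal/mol, with a median of -3.0 kcal/mol: this step lies inside that span. For a next step of this class computed alike, add the class's median to its barrier at M06-2X/def2-TZVP and allow 1.9 kcal/mol either way for the barrier at ωB97M-V/def2-TZVP: the sum lay that near in eight of ten or more of the steps counted. If nothing is added, this step's barrier at M06-2X/def2-TZVP is 3.1 kcal/mol off the one at ωB97M-V/def2-TZVP; adding the median gives 64.1 kcal/mol and leaves 0.1 kcal/mol: within the allowance. This step is one of the 82 steps counted.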